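`C1C[N+:9]([O-:4])=[CH:6]C1.c1coc([C:7]#[CH:8])n1>>c1coc([C:7]2=[CH:8][C@H:6]3CCC[N:9]3[O:4]2)n1`

`C1C[N+:9]([O-:4])=[CH:6]C1.FC(F)[C:7]#[CH:8]>>FC(F)[C:7]1=[CH:8][C@@H:6]2CCC[N:9]2[O:4]1`

Each of the two reactions drawn here, read from left to right, is a 1,3-dipolar cycloaddition of a nitrone to an alkyne.

The oxazol-2-yl member and the difluoromethyl member differ in one place, the group on C7. In the oxazol-2-yl member that group is a five-membered ring holding one oxygen and one nitrogen, joined to C7 through the ring carbon that stands between those two atoms. In the difluoromethyl member it is a single carbon bearing two fluorines and one hydrogen. Everything else is shared. The nitrone is a five-membered ring of N9, C6 and three methylene carbons, with O4 on N9 and a double bond from N9 to C6; N9 carries the formal plus charge and O4 the formal minus charge. The alkyne is terminal: C8 carries a hydrogen, and a triple bond joins it to C7. Two bonds form, C6-C8 and O4-C7, and no bond breaks as drawn. C6-N9 drops to a single bond, and C7-C8 is a double bond in the product. The changed group sits directly on C7, an atom that gains a bond. Each product has two five-membered rings sharing C6-N9: the new ring runs O4, N9, C6, C8, C7, and the old one keeps its three methylene carbons. The group stays on C7, beside O4.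

Gaps of 1.0 kcal/mol or less are left uncalled; a barrier means, for both members, the height above the separated molecules; the geometries come from B3LYP-D3(BJ)/def2-SVP for both levels; the numbers compared are electronic energies in the gas phase.

At B3LYP-D3(BJ)/def2-SVP, the oxazol-2-yl member has a barrier of 6.2 kcal/mol and the difluoromethyl member one of 3.6 kcal/mol; between the two lies a gap of 2.6 kcal/mol, the difluoromethyl member being the lower.

The oxazol-2-yl member's barrier stands at 10.5 kcal/mol and the difluoromethyl member's at 8.3 kcal/mol at B3LYP-D3(BJ)/def2-TZVP; the gap is 2.2 kcal/mol, and the lower barrier is the difluoromethyl member's.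

The change from B3LYP-D3(BJ)/def2-SVP to B3LYP-D3(BJ)/def2-TZVP moves the oxazol-2-yl member's barrier by +4.3 kcal/mol and the difluoromethyl member's by +4.7 kcal/mol; the gap, the difluoromethyl member's barrier less the oxazol-2-yl member's, goes from -2.6 kcal/mol to -2.2 kcal/mol: a move of 0.4 kcal/mol.

Over 266 counted pairs, made of 274 reactions of this class, a single barrier moves by a median of 4.9 kcal/mol, the gap of a pair by a median of 0.4 kcal/mol, signs left aside; eight of ten gaps keep within 0.8 kcal/mol; the order that is called at B3LYP-D3(BJ)/def2-SVP, in 183 pairs, stands at B3LYP-D3(BJ)/def2-TZVP in 165, is turned round in none and is too close to call in 18; the count holds this pair too.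

When a further pair of the class is taken up, the gap at B3LYP-D3(BJ)/def2-TZVP is estimated as the gap at B3LYP-D3(BJ)/def2-SVP, plus or minus 0.8 kcal/mol in eight cases of ten; a single barrier is another matter: its median move, 4.9 kcal/mol, is at least twice the gap's, 0.4 kcal/mol; what is counted is how the change of level carries through a pair, not the error of either level.

The gap of this pair moves by 0.4 kcal/mol, which lies within the 0.8 kcal/mol of eight in ten; the pair's order holds: the difluoromethyl member has the lower barrier at B3LYP-D3(BJ)/def2-SVP and at B3LYP-D3(BJ)/def2-TZVP.

How often such an estimate holds was counted on some computed cases of the class; for further cases it may hold less often.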